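The ring `[CH:4]1=[CH:9][CH2:8][N:5]=[N:2][CH2:6]1` carries no substituent: each group on or next to the reacting atoms is a ring methylene or a ring methine, and hydrogen is the only kind of atom outside the ring. The ring holds six atoms, four carbons and two nitrogens. C8 and C6 are the two methylene groups, and each stands between a nitrogen and an alkene carbon: C8 is bonded to N5 and C9, and C6 is bonded to N2 and C4. C4 and C9 are the methine carbons, joined to each other by the ring's carbon-carbon double bond. N2 and N5 bear no hydrogen and are joined to each other by the ring's nitrogen-nitrogen double bond. One methylene group separates the two double bonds on each side of the ring. The two halves of the ring are alike as drawn, so C8 matches C6, C9 matches C4 and N5 matches N2.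

The reaction as drawn is `[CH:4]1=[CH:9][CH2:8][N:5]=[N:2][CH2:6]1>>[CH:4]([CH:9]=[CH2:8])=[CH2:6].[N:5]#[N:2]`. The ring gives `[CH2:6]=[CH:4][CH:9]=[CH2:8]`, a chain of four carbons, and `[N:5]#[N:2]`, one molecule of dinitrogen. Two bonds break, C8-N5 and C6-N2, and each of them joins a methylene carbon to nitrogen. C8-C9 rises to a double bond, and C4-C6 rises to a double bond. C9-C4 drops to a single bond. N2-N5 rises to a triple bond. Of the six ring bonds, two break and the other four change their order. How high is the barrier to this reorganisation of the whole ring?

Energies are electronic, at B3LYP-D3(BJ)/def2-SVP; the barrier is counted from the minimum at the reactant end of the path; each number in a solvent rests on single points at the gas-phase geometries and is set against the gas phase; 0.5 kcal/mol or less counts as about the same. The calculation assigns this step a barrier of 9.3 kcal/mol in the gas phase. In acetonitrile the conductor-like model raises the barrier by 2.1 kcal/mol and SMD raises it by 2.8 kcal/mol. In toluene the conductor-like model raises the barrier by 1.1 kcal/mol and SMD raises it by 1.7 kcal/mol. Acetonitrile leaves the barrier 1.0 kcal/mol above where toluene leaves it, both in the conductor-like model. Charges are IAO charges. The labelled atoms are the ring carbons C4, C9, C8 and C6 and the ring nitrogens N2 and N5; at them C8-N5 and C6-N2 break, C8-C9 and C4-C6 each rise to a double bond, C9-C4 drops to a single bond, and N2-N5 rises to a triple bond. At the transition state the labelled atoms bear about as much charge, signs aside, as at the reactant end of the path. Of every 100 steps computed alike whose labelled atoms bear about as much charge, signs aside, at the transition state, acetonitrile in the conductor-like model lowers the barrier in 51, leaves it about the same in 33 and raises it in 16: this step is one of the 16 with the higher barrier; in SMD acetonitrile raises this step's barrier.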